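`C/[CH:5]=[CH:2]/[CH:4]=[CH:6]/C#N.C[CH:8]=[O:1]>>C[C@@H:5]1[CH:2]=[CH:4][C@H:6](C#N)[O:1][C@@H:8]1C`

`C/[CH:5]=[CH:2]/[CH:4]=[CH:6]/C#N.FC(F)(F)[CH:8]=[O:1]>>C[C@H:5]1[CH:2]=[CH:4][C@@H:6](C#N)[O:1][C@H:8]1C(F)(F)F`

The pair shown is made of two reactions of a single class: from left to right as drawn, a hetero-Diels-Alder reaction of a diene with a heterodienophile each time.

The methyl member and the trifluoromethyl member share one left-hand molecule, a diene whose four-carbon chain runs C5, C2, C4, C6, with double bonds C5-C2 and C4-C6, a methyl group on C5 and a cyano group on C6. The second molecule on the left-hand side is in each case an aldehyde, with its carbon C8 double-bonded to O1. On the right-hand side of each member stands a single molecule, a six-membered ring made of C5, C2, C4, C6, O1 and C8. This ring holds two bonds that the left-hand side lacks: C5-C8 and C6-O1 are new bonds. C5-C2 drops to a single bond, and so do C4-C6 and C8-O1, while C2-C4 rises to a double bond. The one group that is changed stands on C8: a methyl group in the methyl member, a trifluoromethyl group in the trifluoromethyl member. On the left-hand side it is bonded to the aldehyde carbon C8, and on the right-hand side to the same atom, now a ring carbon bonded to C5 and O1. In each member it therefore stands on an atom whose bonds change, on both sides of the reaction.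

A difference of 1.0 kcal/mol or less is too close to call; above that, the lower reaction energy is the more negative or less positive one; neither the level nor the medium changes: each number is a reaction energy at B3LYP-D3(BJ)/def2-SVP in the gas phase; reactants and products keep the structures optimised at B3LYP-D3(BJ)/def2-SVP, where their harmonic frequencies are computed as well; one definition serves both members: right-hand side less left-hand side, taken between the separate, relaxed molecules of the two sides; free energy is meant at 298.15 K, with each molecule as an ideal gas at 1 atm; where two molecules become one, the free motion of two is traded for vibration in one, and the entropy so lost puts the reaction energy in free energy above the electronic one.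

For the reaction energy in electronic energy the calculation returns -15.2 kcal/mol for the methyl member and -23.1 kcal/mol for the trifluoromethyl member; the difference comes to 7.9 kcal/mol, and the lower value belongs to the trifluoromethyl member.

The methyl member's reaction energy in free energy amounts to 4.2 kcal/mol, the trifluoromethyl member's to -3.3 kcal/mol, so that the trifluoromethyl member lies 7.5 kcal/mol lower.

The trifluoromethyl member's reaction energy less the methyl member's equals the energy of an exchange on paper, in which the trifluoromethyl member's reaction runs forwards and the methyl member's backwards.

As the kind of energy changes, the methyl member's reaction energy shifts by +19.4 kcal/mol, the trifluoromethyl member's by +19.8 kcal/mol; the difference reads -7.9 kcal/mol in electronic energy and -7.5 kcal/mol in free energy and so changes by 0.4 kcal/mol.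

For 479 pairs from 470 reactions of the class, 0.3 kcal/mol is the median size of a difference's change, 18.9 kcal/mol that of a reaction energy's shift; in eight pairs out of ten the change is 0.7 kcal/mol or less; of 337 pairs with a lower member in electronic energy, that member is still the lower in free energy in 317, the other one in none, and the call is too close in 20; that count includes this pair.

If the pair is a new one of this class, the difference in free energy can be put equal to the one in electronic energy, a rule that is off by 0.7 kcal/mol or less eight times out of ten; in 317 of the 337 ranked pairs the lower member stays the same; one reaction energy alone shifts by 18.9 kcal/mol in the median, at least double the 0.3 kcal/mol of a difference; whether the harmonic treatment is right in itself, these counts do not say.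

Held against that rule, this pair's difference changes by 0.4 kcal/mol, within the rule's 0.7 kcal/mol; in electronic energy as in free energy, the lower reaction energy belongs to the trifluoromethyl member.

How often such an estimate holds was counted on some computed cases of the class; for further cases it may hold less often.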